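On the left of `COc1ccccc1[N+:4]([BH-:8](C)C)=[CH2:1]>>COc1ccccc1[N:4]([B:8](C)C)[CH3:1]`, N4 bears a formal positive charge and three partners: the methylene carbon C1 through a double bond, the boron atom B8 through a single bond, and a benzene ring whose neighbouring ring carbon carries a methoxy group. B8 bears a formal negative charge, two methyl groups and H8. As drawn, from left to right, this step is a hydride shift from boron to carbon in the Lewis adduct of a borane and an imine. The step starts from the Lewis adduct of the borane and the imine, and the B-N bond stays; the saddle point and the path are computed here for that adduct alone, in the gas phase. C1 carries two hydrogens in the reactant, and N4 is its one partner besides them. H8 passes from B8 to C1: H8-C1 forms and B8-H8 breaks. C1-N4 drops to a single bond. In the product C1 is a methyl group on N4, with H8 as its third hydrogen. N4 there has three single bonds, to C1, B8 and the ring carbon, and bears no formal charge. B8 has three partners, N4 and its two methyl groups, and bears no formal charge either. The barriers told here are electronic energies, all at B3LYP-D3(BJ)/def2-SVP; barriers are heights above the reactant at its lowest located minimum; every structure stays as optimised in the gas phase; a solvent model changes the energy alone. This step's barrier is 25.8 kcal/mol in the gas phase and 27.1 kcal/mol in a conductor-like polarizable continuum model of acetonitrile: the change of medium shifts the barrier by +1.3 kcal/mol. With 108 steps of this class counted, the median shift of the barrier is +2.7 kcal/mol; eight of ten lie between +1.9 kcal/mol and +3.3 kcal/mol; this step is one of the counted; it lies below that span. Where a further step of this class comes in, its barrier in the gas phase plus 2.7 kcal/mol stands for the one in the conductor-like model of acetonitrile; the margin that goes with the estimate is 0.8 kcal/mol, the span's greatest distance from the median; the margin speaks of the shift alone and leaves open whether the continuum model is right. Worked through for this step, 25.8 kcal/mol plus 2.7 kcal/mol equals 28.5 kcal/mol; in the conductor-like model of acetonitrile the calculation finds 27.1 kcal/mol; the gap, 1.4 kcal/mol, lies outside the margin; the barrier in the gas phase, left as it is, lies 1.3 kcal/mol from the value computed in the conductor-like model of acetonitrile: nearer than the rule's estimate.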